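What bonds change in the step `Oc1ccc([C@H:3]2[CH:6]=[CH:9][CH2:7]2)cc1>>Oc1ccc(/[CH:3]=[CH:6]\[CH:9]=[CH2:7])cc1`, and how high is its barrier? The bond to be broken is C3-C7, the ring bond between the aryl-bearing carbon and the methylene carbon; every other change is one of bond order, along C3-C6, C6-C9 and C9-C7. The step drawn here, read from left to right, is an electrocyclic ring opening of a cyclobutene. The reactant is a phenol whose benzene ring carries, para to the hydroxyl group, a cyclobutene ring attached through C3. That ring has four carbons, in the sequence C3, C6, C9, C7. C3 is the saturated ring carbon that bears the aryl group and one hydrogen, and it is a stereocentre as drawn. C6 and C9 are the two alkene carbons, each bearing one hydrogen, and the double bond of the ring lies between them. C7 is a methylene carbon joined to C9 and to C3. The hydroxyl group and the benzene ring stand outside the bonds that change; every change lies within the four ring carbons. In the product the ring is gone and the four carbons form an open chain: C3-C6 rises to a double bond, C9-C7 rises to a double bond, and C6-C9 drops to a single bond. C3 now bears the aryl group and one hydrogen as an alkene carbon, C7 is a terminal methylene carbon, and the new double bond at C3 is drawn Z, with the aryl group and the vinyl end on the same side. Barriers from the reactant at its lowest located minimum, in electronic energy, in the gas phase, on geometries optimised at B3LYP-D3(BJ)/def2-SVP. At B3LYP/def2-SVP this step's barrier is 36.8 kcal/mol, at B3LYP-D3(BJ)/def2-SVP 35.9 kcal/mol: a move by -0.9 kcal/mol. Over 208 steps of the class, computed alike, that change has a median of -0.7 kcal/mol; its middle eight tenths run from -1.0 kcal/mol to +0.1 kcal/mol: this step lies inside that span. In eight of ten or more of these steps the class's median, added to the barrier at B3LYP/def2-SVP, gave the barrier at B3LYP-D3(BJ)/def2-SVP to within 0.8 kcal/mol: on a next step of the class computed alike allow for that much. Held against this step: the sum, 36.1 kcal/mol, lies 0.2 kcal/mol from the barrier at B3LYP-D3(BJ)/def2-SVP, 35.9 kcal/mol: inside the allowance.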